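The bonds to be made and broken stand in the reaction as drawn, `CS[C:8]([O:9][CH2:4][C:7](F)=[CH2:2])=[S:3]>>CS[C:8](=[O:9])[S:3][CH2:2][C:7](F)=[CH2:4]`. The step drawn here, read from left to right, is a [3,3] rearrangement of an O-allylic thiono compound to the S-allylic thiolo compound, drawn as one step. The new bond on the product side is S3-C2, and O9-C4 is gone. The reactant `[CH2:2]=[C:7](F)[CH2:4][O:9][C:8](=[S:3])SC` is a dithiocarbonate in which the central carbon C8 bears three heteroatoms: the doubly bonded sulfur S3, the oxygen O9 and the sulfur of a methylthio group. O9 carries a three-carbon chain through the methylene carbon C4; C4 is joined to C7, and C7 is doubly bonded to the methylene end C2. A fluorine atom sits on C7, the middle carbon of the chain. The product `[CH2:4]=[C:7](F)[CH2:2][S:3][C:8](=[O:9])SC` is a dithiocarbonate with a carbonyl group: C8 is doubly bonded to O9 and singly bonded to S3 and the methylthio sulfur. S3 carries the chain through C2, and C4 is the methylene end. C8-O9 rises to a double bond, and S3-C8 drops to a single bond. C4-C7 rises to a double bond, and C7-C2 drops to a single bond. Each reaction energy is taken between the reactant and the product, each at its lowest located minimum; the two levels differ in how the energy is computed, not in the structures: the geometries are those of B3LYP-D3(BJ)/def2-SVP; all energies are electronic energies in the gas phase. The reaction energy of this step is -13.9 kcal/mol at B3LYP-D3(BJ)/def2-SVP, -15.9 kcal/mol at B3LYP-D3(BJ)/def2-TZVP: a shift of -2.0 kcal/mol. For this class (367 counted steps), the same change of level shifts the reaction energy by -2.3 kcal/mol in the median, by -2.7 kcal/mol to -1.8 kcal/mol in eight of ten; this step, one of those counted, lies inside that span. With a further step of this class in hand, its reaction energy at B3LYP-D3(BJ)/def2-SVP less 2.3 kcal/mol stands for the one at B3LYP-D3(BJ)/def2-TZVP; 0.5 kcal/mol is the margin, as far as that span reaches from the median; the margin tells how well the one level can stand in for the other in this class, not how accurate either is. Worked on this step, -13.9 kcal/mol less 2.3 kcal/mol makes -16.2 kcal/mol; the value computed at B3LYP-D3(BJ)/def2-TZVP is -15.9 kcal/mol; the difference, 0.3 kcal/mol, is inside the margin; if the 2.3 kcal/mol is left out, the gap comes to 2.0 kcal/mol.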